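Groups on the reacting atoms come first, as drawn in `Clc1ccccc1C[C:3]#[CH:9].C1CO[BH:7]O1>>Clc1ccccc1C/[CH:3]=[CH:9]/[B:7]1OCCO1`. On the left stands an alkyne with a free end: C9 is the end carbon and carries one hydrogen, while C3, joined to C9 by the triple bond, carries a methylene group. That one methylene carbon links C3 to a benzene ring, and C9 lies one atom further out along the chain. On the ring, the carbon next to the point of attachment bears a chlorine atom. The second molecule is a cyclic borane. Boron B7 carries the hydrogen H7 and two oxygen atoms, one on either side of it in the ring. Those oxygens are joined through two methylene carbons, and B7, the two oxygens and the two carbons make up a five-membered ring. As drawn, from left to right, this step is a hydroboration of an alkyne by a free monomeric borane, boron and hydrogen adding to one side over four centres. Two bonds form and one breaks: C9-B7 and C3-H7 are new, and B7-H7 breaks. Each new bond links the alkyne to the borane, with boron on the end carbon and the hydrogen on the carbon that carries the methylene group. In the product, C9-C3 is a double bond as drawn. C9 bears the boron ring and its own hydrogen, C3 bears the former H7 and the methylene group, and the boron ring and the methylene group stand trans across that double bond. The two barriers told here count from the separated molecules; in this class two molecules meet at the saddle point; all at B3LYP-D3(BJ)/def2-SVP, geometries and harmonic frequencies too, as ideal gases at 298.15 K and 1 atm each. A Gibbs free energy of activation adds to the electronic barrier the changes in zero-point energy, thermal enthalpy and, times minus the temperature, entropy. +12.0 kcal/mol: that is the correction of this step, whose barrier is 31.3 kcal/mol in electronic energy and 43.3 kcal/mol in free energy. By itself the entropy term is +12.5 kcal/mol: two molecules that moved freely are one unit at the saddle point, and that motion is now vibration. Over 126 counted steps of the class: a median correction of +12.8 kcal/mol, +11.2 kcal/mol to +14.2 kcal/mol for four in five; this step's correction lies inside that range. To estimate a further step of this class, add 12.8 kcal/mol to its electronic barrier and expect to be within 1.6 kcal/mol, as for at least four in five counted steps. This step's own sum, 44.1 kcal/mol, misses the computed 43.3 kcal/mol by 0.8 kcal/mol: inside the margin.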